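`COC(=O)[CH:5]=[N+:3]=[N-:4].FC(F)(F)[C:6]#[N:9]`

C5-C6 and N4-N9 are the two bonds that have to be made in `COC(=O)[CH:5]=[N+:3]=[N-:4].FC(F)(F)[C:6]#[N:9]>>COC(=O)[C@@H:5]1[N:3]=[N:4][N:9]=[C:6]1C(F)(F)F`, and no bond has to be broken outright.

As drawn, from left to right, this step is a 1,3-dipolar cycloaddition of a diazo compound to a nitrile.

What does each molecule bring? The left-hand molecule is methyl diazoacetate. Its chain of C5, N3 and N4 is drawn with a double bond C5-N3 and a double bond N3-N4, with a formal positive charge on N3 and a formal negative charge on N4. C5 bears one hydrogen and the methyl ester group, attached through the carbonyl carbon. The right-hand molecule is trifluoroacetonitrile. Its C6-N9 is a triple bond, C6 bears the trifluoromethyl group, and N9 is the terminal atom of the molecule.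

Which atoms meet? The two ends of the diazo chain each find a partner in the cyano group. C5, the carbon end, joins C6, the cyano carbon. N4, the nitrogen end, joins N9, the cyano nitrogen. At the saddle point the reacting atoms C5, N3, N4, N9 and C6 form a ring of five atoms, and the ester carbonyl group is s-cis to the C5-N3 double bond.

What happens to the bonds already present? C5-N3 drops to a single bond. C6-N9 drops from a triple bond to a double bond. N3-N4 is drawn as a double bond on both sides of the arrow.

What is new in the product? It is a five-membered ring of three nitrogens and two carbons, drawn with no formal charges. C5 is now a stereocentre, bearing its hydrogen and the ester group on the ring.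

Electronic energies in the gas phase, barriers from the separated molecules; both levels on geometries from B3LYP-D3(BJ)/def2-SVP.

+4.6 kcal/mol: by so much this step's barrier moves from B3LYP-D3(BJ)/def2-SVP, 12.8 kcal/mol, to B3LYP-D3(BJ)/def2-TZVP, 17.4 kcal/mol.

The class's own record, 47 steps computed alike: a median move of +3.2 kcal/mol, eight of ten from +2.3 kcal/mol to +7.0 kcal/mol: this step lies inside that span.

For a next step of this class computed alike: add the class's median to the barrier at B3LYP-D3(BJ)/def2-SVP and allow for 3.8 kcal/mol: in eight of ten or more of these steps the sum lay that near the barrier at B3LYP-D3(BJ)/def2-TZVP.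

For this step the sum is 16.0 kcal/mol and the barrier at B3LYP-D3(BJ)/def2-TZVP 17.4 kcal/mol: 1.4 kcal/mol apart, within the allowance; with nothing added the two barriers lie 4.6 kcal/mol apart; this step is itself among the 47 steps counted.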